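Notes on this one, for later. Start at the reactant end of the path, where no bond has started to change and the two molecules are still those of the left-hand side: `C[Si](C)(C)[c:7]1[cH:3][cH:4]oc(=O)[cH:2]1.FC(F)[C:5]#[CH:6]>>C[Si](C)(C)[C:7]1=[CH:3][C@H:4]2OC(=O)[C@@H:2]1[C:5](C(F)F)=[CH:6]2`.

The molecule on the left is `C[Si](C)(C)[c:7]1[cH:3][cH:4]oc(=O)[cH:2]1`, a six-membered ring of five carbons and one oxygen, with a carbonyl group on a carbon next to that oxygen. Going round the ring by labels: the ring oxygen, C4, C3, C7, C2, the carbonyl carbon, and back to the oxygen. Written with localised bonds, C2 and C7 share a double bond and so do C3 and C4, while C7-C3 is a single bond. The trimethylsilyl group sits on C7, and C2, C3 and C4 each carry one hydrogen. The other molecule is `[CH:6]#[C:5]C(F)F`, a terminal alkyne: C5 and C6 are joined by a triple bond, C5 carries the difluoromethyl group and C6 carries a hydrogen.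

The step drawn here, read from left to right, is a Diels-Alder reaction of a 2-pyrone with an alkyne.

Now the atoms that react. On the ring they are C2 and C4, the two ends of the four-carbon unit C2, C7, C3, C4. On the alkyne they are C5 and C6. Two bonds form, C2-C5 and C4-C6, and no bond breaks. Inside the ring, C2-C7 drops to a single bond, C3-C4 drops to a single bond, and C7-C3 rises to a double bond. The alkyne link C5-C6 goes from a triple to a double bond.

What stands at those atoms, as drawn: C2 carries a hydrogen and sits between the carbonyl carbon and C7, the carbon with the trimethylsilyl group. C4 carries a hydrogen and is bonded to the ring oxygen. So the carbon with the difluoromethyl group, C5, ends up bonded to C2, and the carbon with the hydrogen, C6, ends up bonded to C4.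

The product is `C[Si](C)(C)[C:7]1=[CH:3][C@@H:4]2[CH:6]=[C:5](C(F)F)[C@H:2]1C(=O)O2`. In it C2, C7, C3, C4, C6 and C5 close a carbon ring, and the ring oxygen and the carbonyl carbon stay on as a link from C4 to C2. C2 and C4 each now have four single bonds. The double bonds are C7-C3, with the trimethylsilyl group on C7, and C5-C6, with the difluoromethyl group on C5.

How far a bond has come means the share that it has made of its change in Wiberg bond order between the path's two ends; energies are electronic, at B3LYP-D3(BJ)/def2-SVP, in the gas phase, counted from the complex of the two partners. 22.6 kcal/mol up to the saddle point, -36.5 kcal/mol from end to end of the path. At the saddle point C2-C5 measures 2.26 Å (bond order 0.30) and C4-C6 measures 2.21 Å (bond order 0.34). There the two forming bonds have come 32% of their way on the mean; in its class, 157 steps computed alike, the median is 33% and eight of ten lie between 31% and 35%: this step lies at the lower edge of that span, within a point of its end. These steps split at their median reaction energy, -31.9 kcal/mol: the more downhill half has its saddle points at a median of 32%, the other half at 34%: in this class the bonds have come less far at the saddle points of the more downhill steps; this step is of the more downhill half. Its class beside two others computed alike, in the order of their median reaction energies; each gives that median and the median of how far the bonds have come at the saddle points: a diimide reduction of an alkene, 231 steps: -71.4 kcal/mol, 21%; this step's class, 157 steps: -31.9 kcal/mol, 33%; a retro-hetero-Diels-Alder loss of carbon dioxide from a 3,6-dihydro-2-pyranone to a diene, 494 steps: -0.4 kcal/mol, 53%. A next step of this step's class has 2 points to allow for around the class's median: eight of ten or more of its steps keep within that; less far the more downhill that next step is.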